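Start with the groups on or next to the reacting atoms, in the reaction as drawn: `c1ccc([C:4]#[N+:2][CH2-:9])cc1.COCC[C:1]#[CH:8]>>COCC[C:1]1=[CH:8][CH2:9][N:2]=[C:4]1c1ccccc1`.

As drawn, from left to right, this step is a 1,3-dipolar cycloaddition of a nitrile ylide to an alkyne.

The ylide, `[CH2-:9][N+:2]#[C:4]c1ccccc1`, is a chain of three atoms, C4, N2 and C9. C4 carries a phenyl ring and is joined to N2 by a triple bond. N2 stands in the middle of the chain and bears the formal positive charge. C9 is a methylene end with two hydrogens and the formal negative charge.

The alkyne, `[CH:8]#[C:1]CCOC`, has its triple bond between C1 and C8. C8 is the terminal carbon and carries one hydrogen. C1 carries a methoxyethyl chain: two methylene groups, then an ether oxygen with a methyl group at the end.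

Two bonds form. C4-C1 joins the carbon with the phenyl ring to the carbon with the chain, and C9-C8 joins the methylene end to the terminal alkyne carbon.

The product, `COCC[C:1]1=[CH:8][CH2:9][N:2]=[C:4]1c1ccccc1`, holds a new five-membered ring of C1, C8, C9, N2 and C4. In that ring C1-C8 is a double bond, the link between C4 and N2 is a carbon-nitrogen double bond, and the formal charges are gone. The phenyl ring on C4 and the chain on C1 stand on neighbouring ring atoms, while C8 bears one hydrogen and C9 two.

Gas phase, electronic energies, barriers from the separated molecules; the geometries come from B3LYP-D3(BJ)/def2-SVP. At M06-2X/def2-TZVP this step's barrier is 8.7 kcal/mol, at ωB97M-V/def2-TZVP 8.6 kcal/mol: a move by -0.1 kcal/mol. Among the 143 steps of its class computed alike the median move is -0.4 kcal/mol; between -0.7 kcal/mol and 0.0 kcal/mol lie eight of ten: this step lies inside that span. A small median move, -0.4 kcal/mol: the allowance is what to mind; take the barrier at M06-2X/def2-TZVP of a next step computed alike and add the median of its class; the barrier at ωB97M-V/def2-TZVP should lie within 0.4 kcal/mol of that: in the class itself that held for eight of ten or more of the steps. Left as it stands, this step's 8.7 kcal/mol at M06-2X/def2-TZVP lies 0.1 kcal/mol from its barrier at ωB97M-V/def2-TZVP; once the median is added the distance is 0.3 kcal/mol (the sum: 8.3 kcal/mol): within the allowance; here the barrier at M06-2X/def2-TZVP taken as it is lies nearer than the sum. This step is itself among the 143 steps counted.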